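I start with the bonds in `C/[CH:1]=[O+:2]/[BH3-:8]>>C[CH2:1][O:2][BH2:8]`: H8-C1 has to form and B8-H8 has to break. Now the left side. C1 carries a methyl group and one hydrogen, and it is double-bonded to O2. O2 carries the positive formal charge and is joined to B8. B8 carries the negative formal charge and three hydrogens, H8 among them. So H8 has to pass from B8 to C1, two atoms linked through O2. Now the right side. C1 has two hydrogens and the methyl group, C1-O2 drops to a single bond, and B8 is left with two hydrogens. Both formal charges are gone. The step drawn here, read from left to right, is a hydride shift from boron to carbon in the Lewis adduct of a borane and a carbonyl compound.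

Several things are open. How high is the barrier? From where do I count it? What does each level of theory give on the same structures? Where does the step lead?

I fix the convention now: barriers are counted from the reactant at its lowest located minimum; unless something else is named they are given in electronic energy, in the gas phase, at ωB97M-V/def2-TZVP//B3LYP-D3(BJ)/def2-SVP. For the passage of H8 from B8 to C1, the calculation finds a barrier of 14.1 kcal/mol in electronic energy above the reactant at its lowest located minimum at ωB97M-V/def2-TZVP//B3LYP-D3(BJ)/def2-SVP in the gas phase.

Next, the starting point. The path has a minimum of its own at its reactant end, and I count from that one too. From there I get a barrier of 14.1 kcal/mol in electronic energy above the minimum at the reactant end of the path at ωB97M-V/def2-TZVP//B3LYP-D3(BJ)/def2-SVP in the gas phase.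

Now the level of theory. What does each one give for this saddle point? With the saddle point and the minima on both sides kept as optimised at B3LYP-D3(BJ)/def2-SVP, the barrier in electronic energy above the reactant at its lowest located minimum in the gas phase comes to 15.9 kcal/mol at B3LYP-D3(BJ)/def2-SVP, 15.9 kcal/mol at B3LYP/6-31G(d), 15.2 kcal/mol at M06-2X/6-31G(d), 13.4 kcal/mol at PBE0-D3(BJ)/def2-TZVP and 14.1 kcal/mol at ωB97M-V/def2-TZVP.

I take the shifts one at a time, each against the level of the geometry. To begin, going from B3LYP-D3(BJ)/def2-SVP to B3LYP/6-31G(d)//B3LYP-D3(BJ)/def2-SVP, in electronic energy in the gas phase, moves the barrier, counted from the reactant at its lowest located minimum, by 0.0 kcal/mol, which counts as about the same. Next, going from B3LYP-D3(BJ)/def2-SVP to M06-2X/6-31G(d)//B3LYP-D3(BJ)/def2-SVP, in electronic energy in the gas phase, moves the barrier, counted from the reactant at its lowest located minimum, by 0.7 kcal/mol, which counts as about the same. Then, going from B3LYP-D3(BJ)/def2-SVP to PBE0-D3(BJ)/def2-TZVP//B3LYP-D3(BJ)/def2-SVP, in electronic energy in the gas phase, lowers the barrier, counted from the reactant at its lowest located minimum, by 2.5 kcal/mol.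

Last, I turn to the two ends of the path. The step has a reaction energy of -37.4 kcal/mol in electronic energy between the minima at the two ends of the path at B3LYP-D3(BJ)/def2-SVP in the gas phase. It also has a reaction energy of -37.7 kcal/mol in electronic energy between the minima at the two ends of the path at ωB97M-V/def2-TZVP//B3LYP-D3(BJ)/def2-SVP in the gas phase.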